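`C/[CH:2]=[CH:9]/[C:1](C)=[C:8](\C)O`

Methyl groups sit on C2, C1 and C8, C8 also carries a hydroxyl group, and C9 carries only a hydrogen, in the step `C/[CH:2]=[CH:9]/[C:1](C)=[C:8](\C)O>>C[C@@H:2]1[CH:9]=[C:1](C)[C@@:8]1(C)O`. In this step, as in every member of its class, a carbon-carbon bond forms, a carbon-carbon single bond becomes a double bond and two carbon-carbon double bonds become single bonds; the members are steps that start from one molecule, all from a public data set and recomputed here. Of a structure only the changing bonds, and which of them have an atom in common, decide on membership; 10 non-hydrogen atoms is the largest member's size.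

The reactant `C/[CH:2]=[CH:9]/[C:1](C)=[C:8](\C)O` is an open-chain conjugated diene with its four diene carbons in the sequence C2, C9, C1, C8, and it is an enol at the C8 end. C2 also bears one hydrogen. The C9-C2 double bond is drawn with the methyl group on C2 trans to C1. The C8-C1 double bond is drawn with the methyl group on C8 cis to C9 and the hydroxyl group trans to C9. The two ends of the diene, C2 and C8, join as C8-C2 forms. C8-C1 drops to a single bond, C9-C2 drops to a single bond, and C1-C9 rises to a double bond. The product `C[C:1]1=[CH:9][C@@H:2](C)[C@:8]1(C)O` is a four-membered carbon ring whose one double bond lies between C9 and C1. C8 is now a saturated ring carbon and a tertiary alcohol centre, bearing its methyl and hydroxyl groups, and C2 is a saturated ring carbon bearing its methyl group and hydrogen. Both are stereocentres.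

Barriers from the minimum at the reactant end of the path, in electronic energy, in the gas phase, on geometries optimised at B3LYP-D3(BJ)/def2-SVP. 37.4 kcal/mol at B3LYP-D3(BJ)/def2-SVP, 37.8 kcal/mol at ωB97M-V/def2-TZVP: this step's barrier moves by +0.4 kcal/mol between the two. The class's own record, 388 steps computed alike: a median move of +1.2 kcal/mol, eight of ten from -0.1 kcal/mol to +2.5 kcal/mol: this step lies inside that span. A median move of +1.2 kcal/mol is less than the scatter around it: the allowance counts for more than the median; the barrier at ωB97M-V/def2-TZVP of a next step computed alike is estimated by its barrier at B3LYP-D3(BJ)/def2-SVP with the class's median added, give or take 1.3 kcal/mol: of the steps counted, eight of ten or more bear that out. Left as it stands, this step's 37.4 kcal/mol at B3LYP-D3(BJ)/def2-SVP lies 0.4 kcal/mol from its barrier at ωB97M-V/def2-TZVP; the class's median added gives a sum of 38.6 kcal/mol, 0.8 kcal/mol away: within the allowance; for this one step adding the median widens the miss. This step belongs to the 388 steps counted.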